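`C[C:4](C)=[O+:2][O-:3].COC(=O)CCC[SH:1]`

Notes to self, reading the drawing: C4 bears two methyl groups and a double bond to O2, O2 carries the positive formal charge, O3 on O2 carries the negative one, and S1 holds H1 at one end of a chain of three methylene groups, with a methyl ester at the other end: `C[C:4](C)=[O+:2][O-:3].COC(=O)CCC[SH:1]>>COC(=O)CCC[S:1][C:4](C)(C)[O:2][OH:3]`. The step drawn here, read from left to right, is an addition of the S-H bond of a single thiol molecule across a carbonyl oxide, computed in the gas phase. The left side has two molecules: `C[C:4](C)=[O+:2][O-:3]`, the oxide of acetone, and `COC(=O)CCC[SH:1]`, the methyl ester of a four-carbon acid with the thiol group on its terminal carbon. The right side has one molecule, `COC(=O)CCC[S:1][C:4](C)(C)[O:2][OH:3]`, a hydroperoxide in which the ester chain is joined through sulfur to C4. C4-S1 forms, a new bond between the thiol sulfur and the carbon of the carbonyl oxide. H1 passes from S1 to O3: S1-H1 breaks and O3-H1 forms. C4-O2 drops to a single bond. In the product, C4 holds two methyl groups, S1 and O2, and O3 carries the former H1. The formal charges on O2 and O3 are gone on the product side.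

A reaction energy is the difference between the separate, relaxed molecules of the two sides; electronic energies in the gas phase are used throughout; one set of geometries, optimised at B3LYP-D3(BJ)/def2-SVP, serves both levels. For this step the calculation gives a reaction energy of -33.8 kcal/mol at B3LYP/def2-SVP and of -42.5 kcal/mol at B3LYP-D3(BJ)/def2-SVP: a shift of -8.7 kcal/mol. For this class (92 counted steps), the shift has a median of -8.5 kcal/mol, eight of ten from -9.9 kcal/mol to -7.4 kcal/mol; this step, one of those counted, lies inside that span. For a further step in this class, take 8.5 kcal/mol off the value at B3LYP/def2-SVP, and the result estimates that step's reaction energy at B3LYP-D3(BJ)/def2-SVP; 1.4 kcal/mol is the margin (how far that span reaches from its median); the margin tells how well the one level can stand in for the other in this class, not how accurate either is. On this step: -33.8 kcal/mol less 8.5 kcal/mol gives -42.3 kcal/mol; the value computed at B3LYP-D3(BJ)/def2-SVP is -42.5 kcal/mol; the difference, 0.2 kcal/mol, is inside the margin; without the median shift the two values lie 8.7 kcal/mol apart.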